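`C[C@H:2]([C:8]#N)[CH2:4][CH:7]=O`

The forecaster thought at once of a closed loop of four reacting atoms, C2, C4, C7 and C8. The drawn structures say what has to happen. The starting material `C[C@H:2]([C:8]#N)[CH2:4][CH:7]=O` carries a cyano group on C2, and C2 is joined through the methylene C4 to the aldehyde carbon C7. The products are `[CH2:4]=[CH:2]C` and `N#[C:8][CH:7]=O`. The cyano carbon C8 gives up its place on C2, where C2-C8 breaks, and lands on the aldehyde carbon, where C7-C8 forms. C4-C7 breaks, and C2-C4 rises to a double bond.

The forecaster reasoned that an electron shuffle around so small a loop in a neutral closed-shell molecule should be costly. It thought that two things would ease the cost. The forecaster pictured the linear cyano carbon as a good migrating group that could bridge C2 and C7. The forecaster argued that the aldehyde carbon would take up the incoming cyano carbon in the manner of an attack on a carbonyl group. The barrier was still expected to be high. For the geometry, the forecaster pictured C8 hanging roughly midway between its old and its new partner, and it thought that the departing C2-C8 contact would be somewhat the longer of the two. The forecaster judged that so much bond reorganisation should put the transition state in the middle of the path, that is, central.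

Now to the computed geometry, starting with the bond that lets the cyano group go. The optimised starting structure has C2-C8 measuring 1.47 Å at the reactant end of the path. At the saddle point the calculation finds C2-C8 measuring 2.16 Å at the transition state. The forecast of 2.15 Å for C2-C8 came out 0.01 Å too short, which counts as a hit.

The new link to the aldehyde carbon comes next. The saddle point shows C7-C8 measuring 1.77 Å, and the path finishes with C7-C8 measuring 1.48 Å at the product end of the path. For this distance, the blind forecast of 2.05 Å for C7-C8 at the transition state came out 0.28 Å too long. Set side by side, C2-C8 at the transition state, 2.16 Å, is longer than C7-C8, 1.77 Å.

The third bond of the loop joins the methylene carbon to the aldehyde carbon. It starts with C4-C7 measuring 1.51 Å at the reactant end of the path and reaches C4-C7 measuring 1.67 Å at the transition state.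

Lengths tell only part of how far each bond has come, and bond orders tell the rest. A word on terms: by bond order is meant the Wiberg bond order in the IAO basis, by charge the IAO charge, at B3LYP-D3(BJ)/def2-SVP. For the departing cyano group, C2-C8 has made 76% of its change in bond order at the transition state. For its new attachment, C7-C8 has made 61% of its change in bond order. For the bond that sets the aldehyde fragment free, C4-C7 has made 27% of its change in bond order. The future alkene bond has a bond order of 1.18 for C2-C4. On the sequence, along the path C2-C8 changes before C4-C7, and along the path C7-C8 changes before C4-C7. As a whole, along the path the bonds change in one stage. Over the loop, on average the three forming and breaking bonds stand at 55% of their change in bond order at the transition state. As to where the saddle point lies on the path, the blind forecast that the transition state would be central holds: the transition state is central.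

The charges on the migrating carbon and on the carbon it leaves can be followed as well. In the starting material the analysis has C8 with a charge of 0.12 e at the reactant end of the path and C2 with a charge of -0.12 e. The saddle point has C8 with a charge of -0.05 e at the transition state and C2 with a charge of 0.07 e.

What remains is the energy. The convention is this: unless something else is named, an energy here is an electronic energy at ωB97M-V/def2-TZVP on geometries from B3LYP-D3(BJ)/def2-SVP in the gas phase, and a barrier is counted from the minimum at the reactant end of the path. From starting material to the pair of products the calculation gives a reaction energy of 31.7 kcal/mol in electronic energy between the minima at the two ends of the path at ωB97M-V/def2-TZVP//B3LYP-D3(BJ)/def2-SVP in the gas phase. The climb to the four-membered saddle point comes out as a barrier of 79.7 kcal/mol in electronic energy above the minimum at the reactant end of the path at ωB97M-V/def2-TZVP//B3LYP-D3(BJ)/def2-SVP in the gas phase. Against that number, the blind forecast of 60.0 kcal/mol for the barrier in electronic energy above the minimum at the reactant end of the path at ωB97M-V/def2-TZVP//B3LYP-D3(BJ)/def2-SVP in the gas phase came out 19.7 kcal/mol too low.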